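What the forecaster could see was this step as drawn, with its labels and with no number of the calculation: `[O:6]=[C:7](C)[O:2][C@:1](C(F)(F)F)([CH2:4]NC(=O)c1cnn(-c2ccccc2)c1N)C[C@@]1(CC)CCCc2ccccc12>>C1[C@@](c2c(CC1)cccc2)(C/[C:1](C(F)(F)F)=[CH:4]/NC(c1c(n(nc1)-c1ccccc1)N)=O)CC.[O:2]=[C:7](C)[OH:6]`. It knew what was being asked, and it could not see any computed energy or length. As drawn, the step is a loss of acetic acid from an acetate.

In the reactant, C1 carries the trifluoromethyl group, the acetate oxygen O2, and a methylene linked to the ring carbon that bears the ethyl group. C4 is a methylene carrying the amide nitrogen. In the products, C1 and C4 are joined by a double bond, and the acetic acid carries the former H4 on O6, with O2 as its carbonyl oxygen. Two bonds break, C1-O2 and C4-H4, and one forms, O6-H4. O2-C7 rises to a double bond, C7-O6 becomes single, and C1-C4 gains double-bond character.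

The forecaster pictured O6 taking H4 from C4 while C1-O2 would break. It reasoned that the carbon-oxygen cleavage should run ahead of the proton transfer and that C1 should take on cationic character. The forecaster argued that the tertiary centre at C1 would usually lower the barrier. It reasoned that the trifluoromethyl group on that carbon would more than cancel this advantage. It expected a transition state less ionic and more synchronous than for an ordinary tertiary acetate. The forecaster judged that C1-O2 would be stretched less than in easily ionised substrates. The forecaster thought that the amide nitrogen on C4 would help somewhat. The forming double bond would be a conjugated enamide, and H4 should be a little more acidic. The proton transfer should therefore be more advanced than usual. The forecaster reasoned that the trifluoromethyl penalty would push the electronic barrier above that of a tertiary acetate, and that the loosening of the transition state would take some of it off in free energy. The forecaster concluded with one figure for the barrier and one length each for C1-O2 and C4-H4.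

Both geometries and energies were computed with a neural network potential named OrbMol v2. The potential imitates ωB97M-V with def2-TZVPD. Each electronic energy carries a correction from a small network trained on similar steps at the potential's target DFT level. Counting starts at the starting minimum, in gas-phase free energy (298 K and 1 atm, low modes after Grimme).

For this step the calculation gives a barrier of 43.5 kcal/mol. The blind forecast of 48.0 kcal/mol for the barrier turned out 4.5 kcal/mol too high. The overall balance of the step is a -2.1 kcal/mol reaction energy from the first minimum to the last, with the products together as one complex. The path started from a single starting conformer.

The geometry comes next. O6 and H4 appear with an O6-H4 distance of 1.33 Å at the transition state and O6-H4 measuring 0.97 Å at the path's product end. Wiberg bond orders are those of GFN2-xTB. The three bonds around H4 and O2 show an O6-H4 bond order of 0.35 in the transition state, a C1-O2 bond order of 0.27 and a C4-H4 bond order of 0.46. The acetate carbon C7 and the pair C1 and C4 show a C7-O6 bond order of 1.40, an O2-C7 bond order of 1.48 and a C1-C4 bond order of 1.34.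

The carbon-oxygen bond at C1 appears with C1-O2 at 1.45 Å in the path's first minimum and C1-O2 measuring 2.06 Å at the transition state. The guess of 2.10 Å for C1-O2 was 0.04 Å too long. The carbon-hydrogen bond at C4 appears with C4-H4 measuring 1.09 Å at the reactant end of the path and C4-H4 measuring 1.29 Å at the saddle point. The guess of 1.32 Å for C4-H4 lay 0.03 Å too long. Not drawn is a hydrogen bond at the start, from a hydrogen on nitrogen to O6. Thermal terms stem from the potential without the correction.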